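In `O=[C:1]([N:4]=[N+:8]=[N-:2])[CH2:7]C1OCCO1>>[N:2]#[N:8].O=[C:1]=[N:4][CH2:7]C1OCCO1`, the carbonyl carbon C1 of the reactant carries three groups as drawn: the carbonyl oxygen, the azide chain running N4, N8, N2, and the methylene carbon C7. The step drawn here, read from left to right, is a Curtius rearrangement. The reactant `[N-:2]=[N+:8]=[N:4][C:1](=O)[CH2:7]C1OCCO1` is an acyl azide. Its chain is drawn with a double bond N4-N8 and a double bond N8-N2, a formal positive charge on the central atom N8 and a formal negative charge on the terminal atom N2. N4, bonded to C1 by a single bond, bears no formal charge. C7 bears two hydrogens, and its remaining bond goes to a carbon of a five-membered dioxolane ring, the ring carbon that stands between the two ring oxygens and bears one hydrogen. That ring lies one bond beyond C7, and none of its own bonds changes in the step. Two bonds break: C7-C1 and N4-N8. The break at N4-N8 divides the chain, and N8 and N2 leave as dinitrogen, `[N:2]#[N:8]`. N8-N2 rises to a triple bond. One new bond forms, C7-N4, in the same step, and C1-N4 rises to a double bond. The double bond from C1 to the oxygen is drawn on both sides of the arrow. What results is the isocyanate `O=[C:1]=[N:4][CH2:7]C1OCCO1`: C1 now bears two neighbours, the oxygen and N4, each through a double bond, and N4 bears C7, which keeps the dioxolane ring. Barriers from the reactant at its lowest located minimum, in electronic energy, in the gas phase, on geometries optimised at B3LYP-D3(BJ)/def2-SVP. The barrier of this step: 36.8 kcal/mol at B3LYP-D3(BJ)/def2-SVP; 30.2 kcal/mol at B3LYP-D3(BJ)/def2-TZVP; the move, -6.6 kcal/mol. The 203 steps of its class computed alike show -5.7 kcal/mol in the median for that change, eight of ten between -6.8 kcal/mol and -5.2 kcal/mol: this step lies inside that span. The barrier at B3LYP-D3(BJ)/def2-SVP with the class's median added came within 1.1 kcal/mol of the barrier at B3LYP-D3(BJ)/def2-TZVP in eight of ten or more of these steps: allow for as much on a next step of the class. This step's own sum, 31.1 kcal/mol, misses its barrier at B3LYP-D3(BJ)/def2-TZVP by 0.9 kcal/mol: within the allowance.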